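The cyclopropyl member: `O=C1CC[N+:1](=[CH2:9])[N-:6]1.C1CC1[CH:2]=[CH2:8]>>O=C1CC[N:1]2[CH2:9][C@@H:2](C3CC3)[CH2:8][N:6]12`. The methylcarbamoyl member: `O=C1CC[N+:1](=[CH2:9])[N-:6]1.CNC(=O)[CH:2]=[CH2:8]>>CNC(=O)[C@H:2]1[CH2:9][N:1]2CCC(=O)[N:6]2[CH2:8]1`. Taken from left to right as drawn, the one reaction is a 1,3-dipolar cycloaddition of an azomethine imine to an alkene and so is the other.

The cyclopropyl member and the methylcarbamoyl member share one left-hand partner, the azomethine imine `O=C1CC[N+:1](=[CH2:9])[N-:6]1`. Its five-membered ring holds a carbonyl group and carries an exocyclic methylene group. That methylene carbon, C9, is double-bonded to N1, which bears the formal positive charge; N6, bonded to N1 and to the carbonyl carbon, bears the formal negative charge. The other left-hand partner is an alkene whose terminal carbon C8 is double-bonded to C2: `C1CC1[CH:2]=[CH2:8]` in the cyclopropyl member, `CNC(=O)[CH:2]=[CH2:8]` in the methylcarbamoyl member. The right-hand side of each reaction is one neutral molecule, built of two five-membered rings that share a nitrogen-nitrogen bond. It has the new bonds C9-C2 and N6-C8, which the left-hand side lacks, and the new ring runs N1, C9, C2, C8, N6. C9-N1 drops to a single bond, C2-C8 drops to a single bond, and the formal charges on N1 and N6 are gone.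

The one changed group stands directly on C2, an atom whose bonds change: on the left-hand side on the alkene carbon, on the right-hand side on the ring carbon between C9 and C8. In the cyclopropyl member it is the cyclopropyl group. In the methylcarbamoyl member it is the methylcarbamoyl group, whose carbonyl carbon is bound to C2 and carries a nitrogen with a methyl group.

The four numbers rest on the structures optimised in the gas phase; the level B3LYP-D3(BJ)/def2-SVP and electronic energy are common to the four reaction energies; right-hand side less left-hand side, taken between the separate, relaxed molecules of the two sides: that is either member's reaction energy; lower means more negative or less positive, and a lower member is named only where the two differ by more than 1.0 kcal/mol. In the gas phase the cyclopropyl member shows a reaction energy of -41.9 kcal/mol, the methylcarbamoyl member one of -44.4 kcal/mol; the difference comes to 2.5 kcal/mol, and the lower value belongs to the methylcarbamoyl member. Taken in a conductor-like polarizable continuum model of acetonitrile, the reaction energy is -35.3 kcal/mol in the cyclopropyl member's case and -36.2 kcal/mol in the methylcarbamoyl member's: a difference of 0.9 kcal/mol, too close to call. On paper, the methylcarbamoyl member's reaction forwards and the cyclopropyl member's backwards add up to an exchange, whose energy is the methylcarbamoyl member's reaction energy less the cyclopropyl member's. On going from the gas phase to the conductor-like model of acetonitrile the reaction energy of the cyclopropyl member shifts by +6.6 kcal/mol, the one of the methylcarbamoyl member by +8.2 kcal/mol; with its sign, the difference is -2.5 kcal/mol before and -0.9 kcal/mol after the change, 1.6 kcal/mol apart. For 113 pairs from 146 reactions of the class, signs aside, the median is 4.2 kcal/mol for a reaction energy's shift and 1.0 kcal/mol for a difference's change, and 1.7 kcal/mol bounds the change in eight pairs out of ten; 82 pairs can be ranked in the gas phase, and in the conductor-like model of acetonitrile the ranking is unchanged in 71, reversed in 1 and lost, as too close, in 10; that count includes this pair. If the pair is a new one of this class, the difference in the conductor-like model of acetonitrile can be put equal to the one in the gas phase, a rule that is off by 1.7 kcal/mol or less eight times out of ten; of the 82 ranked pairs the ranking survives in 71; the 1.0 kcal/mol of a difference compares with 4.2 kcal/mol for a reaction energy on its own: at least double; what is measured is the change of medium, not the error of the continuum model. For this pair the rule is off by 1.6 kcal/mol, a miss within the 1.7 kcal/mol that covers eight pairs in ten; the ranking that can be given in the gas phase, with the methylcarbamoyl member lower, is too close to call in the conductor-like model of acetonitrile.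

How often such an estimate holds was counted on some computed cases of the class; for further cases it may hold less often.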